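`COC(=O)[N-:1]/[N+:5](C)=[N:6]/C.CO[CH:3]=[CH2:7]`

The bonds of this step change in a ring of five atoms at the saddle point, N1, N5, N6, C7 and C3, in the reaction `COC(=O)[N-:1]/[N+:5](C)=[N:6]/C.CO[CH:3]=[CH2:7]>>COC(=O)[N:1]1[N:5](C)[N:6](C)[CH2:7][C@H:3]1OC`. The step drawn here, read from left to right, is a 1,3-dipolar cycloaddition of an azimine to an alkene. In `C/[N:6]=[N+:5](\C)[N-:1]C(=O)OC` the chain of N1, N5 and N6 carries the formal charges: N1 bears the ester group and the negative charge, N5 bears a methyl group and the positive charge, and N5 is double-bonded to N6, which bears the second methyl group. In `[CH2:7]=[CH:3]OC` C3 bears the methoxy group and is double-bonded to C7, a methylene end. Two bonds form, N6-C7 and N1-C3, and they close the five-membered ring of `COC(=O)[N:1]1[C@H:3](OC)[CH2:7][N:6](C)[N:5]1C`. N6-N5 drops to a single bond, and C7-C3 drops to a single bond. The product as drawn places C3, with its methoxy group, next to N1, which keeps the ester group. The saddle point of this step is exo, with the methoxy group as the reference group. It and the minima on both sides were optimised at B3LYP-D3(BJ)/def2-SVP, and each other level here is a single point on those geometries. How high is the barrier at the level of the optimisation, what does the reaction energy come to, and how far does the barrier differ at the other levels? Here the level is B3LYP-D3(BJ)/def2-SVP in the gas phase, energies are told in electronic energy and a barrier is measured from the separated molecules, save where something else is named. The calculation assigns the step a barrier that comes to 7.1 kcal/mol above the separated molecules, in electronic energy at B3LYP-D3(BJ)/def2-SVP in the gas phase. For the two sides it has a reaction energy of -47.4 kcal/mol between the separate, relaxed molecules of the two sides, in electronic energy at B3LYP-D3(BJ)/def2-SVP in the gas phase.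

One single point keeps the functional of the optimisation and changes the basis set. This single point yields a barrier that comes to 12.4 kcal/mol above the separated molecules, in electronic energy at B3LYP-D3(BJ)/def2-TZVP//B3LYP-D3(BJ)/def2-SVP in the gas phase. Going from B3LYP-D3(BJ)/def2-SVP to B3LYP-D3(BJ)/def2-TZVP//B3LYP-D3(BJ)/def2-SVP, in electronic energy in the gas phase, raises the barrier, counted from the separated molecules, by 5.3 kcal/mol. The two sides now stand at a reaction energy of -37.5 kcal/mol between the separate, relaxed molecules of the two sides, in electronic energy at B3LYP-D3(BJ)/def2-TZVP//B3LYP-D3(BJ)/def2-SVP in the gas phase. The other single point keeps the basis set of the optimisation and changes the functional. Computed in this way, the step has a barrier that comes to 10.8 kcal/mol above the separated molecules, in electronic energy at ωB97X-D/def2-SVP//B3LYP-D3(BJ)/def2-SVP in the gas phase. Its counterpart for the two sides is a reaction energy of -56.2 kcal/mol between the separate, relaxed molecules of the two sides, in electronic energy at ωB97X-D/def2-SVP//B3LYP-D3(BJ)/def2-SVP in the gas phase. Set against the level of the optimisation, going from B3LYP-D3(BJ)/def2-SVP to ωB97X-D/def2-SVP//B3LYP-D3(BJ)/def2-SVP, in electronic energy in the gas phase, raises the barrier, counted from the separated molecules, by 3.7 kcal/mol. Outside that comparison, ωB97M-V/def2-TZVP, which benchmarks usually find more accurate, gives this step a barrier of 15.0 kcal/mol and a reaction energy of -49.7 kcal/mol on the same geometries.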